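The bonds and stereocentres stay the same on both sides of this step, and every ring stays intact: `O=C1[C@@H]2O[C@H](CN1Cc1ccccc1)[O:5][C@H:1]2[C:2](=[O:4])[N:7]1[CH2:3]CCNC[CH2:6]1`. Both energies and geometries are those of OrbMol v2 (a neural network potential). One end of the molecule is a bridged bicycle, in which a lactam and a dioxolane share a ring oxygen and the two carbons attached to it. One of those carbons is the acetal carbon, which also bears O5 and a methylene leading to the lactam nitrogen, and that nitrogen carries a benzyl group. The other shared carbon bears the lactam carbonyl and C1. C1 holds O5 and the exocyclic carbonyl C2, with O4 on it. C2-N7 then ties this carbonyl to a diazepane ring. The motion is a rotation around the carbon-nitrogen bond of a tertiary amide. N7 has two ring neighbours, and they are distinct: C3 begins the three-carbon path to the ring amine, while C6 begins the two-carbon path.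

The drawing leaves several questions open. Which neighbour of N7 holds the side of O4, and how do the two pass it? What happens to C2-N7 and C2-O4 partway through? Does N7 keep its three bonds in one plane? Does the bicycle stay put relative to the carbonyl? What does the turn cost?

Take the torsions first. The side of O4 is held by C6 at the start and by C3 at the end. At the saddle point the torsion angle O4-C2-N7-C3 comes to 64°; it is about 175° at the start and about 5° at the end. The torsion O4-C2-N7-C6 reads -67° in the transition structure, against about 0° at the start and about 175° at the end. At the transition state both groups on N7 lean toward O4, one on each face of the carbonyl plane. Now the bonds. C2-N7 runs from 1.36 Å through 1.43 Å in the transition state to 1.35 Å. C2-O4 passes from 1.22 Å through 1.20 Å in the transition structure to 1.22 Å. The sum of the three bond angles at N7 goes from 360° at the start to about 340° in the transition state and to 359° at the end. C2-C1 turns as well on the way. The dihedral angle O4-C2-C1-O5 goes from about 130° through -145° in the transition structure to about -160°.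

Now the energies. Gas-phase electronic energy is meant, measured from the starting form, except where stated. The turn demands a climb of 18.4 kcal/mol in electronic energy to the saddle point, alongside a barrier of 17.7 kcal/mol in free energy (298 K, one atmosphere, Grimme's treatment of low modes). A single starting conformer lies behind the barrier. That leaves a return barrier of 16.8 kcal/mol in electronic energy. The second minimum sits 1.6 kcal/mol above the first in electronic energy. OrbMol v2 imitates ωB97M-V in def2-TZVPD. In free energy at 298 K the end lies at 1.9 kcal/mol against the start. Only one of the two paths over the top was computed.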